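`O=[C:4](O[CH2:9][CH:1]=O)[OH:8]`

Four bonds change in this step: C9-C4 and C1-O8 form, while C9-C1 and C4-O8 break. The reactant is `O=CCOC(=O)O`, drawn with labels as `O=[C:4](O[CH2:9][CH:1]=O)[OH:8]`. It is a carbonic acid monoester. The carbonyl carbon C4 carries the hydroxyl oxygen O8 and, through the ester oxygen, the methylene carbon C9. C9 in turn holds the aldehyde carbon C1.

On the product side stand two molecules. One is `O=[C:4]1[CH2:9]O1`, a three-membered ring made of C4, C9 and the ester oxygen, with the carbonyl oxygen still on C4. The other is `O=[CH:1][OH:8]`, in which C1 keeps its hydrogen and its carbonyl oxygen and now bears O8. So C9 and O8 swap partners: the methylene carbon gives up the aldehyde carbon and takes C4, and the hydroxyl group gives up C4 and takes C1. The four reacting atoms C9, C4, O8 and C1 form a ring of four atoms at the saddle point.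

That leaves several questions open. How tight is this four-membered arrangement? Are the four changes evenly shared, or does one bond stand apart? And what does it cost to trade an open-chain ester for a three-membered ring plus a small acid?

On the geometry, the calculation gives lengths of 1.74 Å for C9-C4 and 1.66 Å for C1-O8 and 2.17 Å for C9-C1 and 1.67 Å for C4-O8 at the transition state.

Distances alone do not tell how much bonding is left, and for that bond orders are needed; bond orders are Wiberg bond orders in the IAO basis and charges are IAO charges, at B3LYP-D3(BJ)/def2-SVP on the data set's geometries. The calculation finds that the bond order of C9-C1 at the transition state, 0.31, is smaller than that of C4-O8, 0.53. For the two new bonds, the bond order of C9-C4 at the transition state, 0.46, is smaller than that of C1-O8, 0.57.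

How do these values translate into each bond's share of its change? Here C9-C4, C1-O8 and C4-O8 are about equally far along at the transition state. And the fourth bond, the one between the two carbon atoms? The calculation finds that C9-C1 stands at 68% of its change in bond order at the transition state, and C9-C1 is further along than C1-O8 at the transition state. Over the whole set, on average the four forming and breaking bonds stand at 55% of their change in bond order at the transition state, and the transition state is central.

Which of the four atoms carry the charge at that point? The calculation gives C9 with a charge of -0.23 e at the transition state and C4 with a charge of 0.62 e.

Now the energies, with one convention: unless something else is named, an energy here is an electronic energy at B3LYP-D3/TZVP in the gas phase, and a barrier is counted from the reactant as the data set optimised it on its own. The energies are the RGD1 data set's own, at B3LYP-D3/TZVP; the set assigned the saddle point to this reaction with a trained classifier and reports no path followed from it at a DFT level; bond orders and charges are ours, at B3LYP-D3(BJ)/def2-SVP on the data set's geometries.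

How high is the climb? The calculation gives a barrier of 96.1 kcal/mol in electronic energy at B3LYP-D3/TZVP in the gas phase (above the reactant as the data set optimised it on its own).

How do the two sides compare? The calculation gives a reaction energy of 38.3 kcal/mol in electronic energy at B3LYP-D3/TZVP in the gas phase (between the molecules of the two sides, each as the data set optimised it on its own).

For the way back, with the ring and the acid as the two partners, the calculation gives a 57.8 kcal/mol reverse barrier in electronic energy at B3LYP-D3/TZVP in the gas phase (above the separate products, each as the data set optimised it on its own).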